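Read from the labelled reaction `CO[c:1]1[cH:2][cH:3]o[cH:6]1.C[CH:8]=[O:5]>>CO[C:1]1=[CH:2][C@H:3]2O[C@@H:6]1[O:5][C@H:8]2C`, the bonds to be made are C3-C8 and C6-O5, and no bond is broken outright. As drawn, from left to right, this step is a hetero-Diels-Alder reaction of a diene with a heterodienophile. The diene is a furan ring carrying a methoxy group, and the heterodienophile is acetaldehyde. The furan ring consists of C1, C2, C3, C6 and an unlabelled oxygen. That oxygen is bonded to C3 and to C6, and the diene runs from C3 through C2 and C1 to C6. C2, C3 and C6 each carry one hydrogen. The methoxy group stands on C1, so the two ends of the diene differ: C6 is bonded directly to the substituted carbon, whereas C3 is separated from it by C2. Acetaldehyde supplies the two other reacting atoms: C8, which bears a hydrogen and a methyl group, and O5, doubly bonded to C8. C3-C8 joins carbon to carbon, and C6-O5 joins carbon to oxygen. Four bonds change their order: C8-O5 drops to a single bond, C3-C2 drops to a single bond, C1-C6 drops to a single bond, and C2-C1 rises to a double bond. The product is bicyclic. The former ring oxygen now bridges C3 and C6, a two-atom bridge of C8 and O5 spans the same two carbons, and the remaining bridge consists of C2 and C1, doubly bonded to each other, with the methoxy group on C1. C6 now bears two oxygens, and C8 bears four single bonds, to C3, O5, the methyl group and hydrogen. C3, C6 and C8 are stereocentres as drawn. Geometries from B3LYP-D3(BJ)/def2-SVP; on them electronic energies in the gas phase, barriers from the separated molecules. From B3LYP-D3(BJ)/def2-SVP to ωB97M-V/def2-TZVP this step's barrier goes from 24.2 kcal/mol to 26.1 kcal/mol: by +1.9 kcal/mol. Among the 638 steps of its class computed alike the median move is +5.2 kcal/mol; between +1.3 kcal/mol and +9.4 kcal/mol lie eight of ten: this step lies inside that span. Add the class's median to a barrier at B3LYP-D3(BJ)/def2-SVP: in eight of ten or more of these steps the sum lay within 4.2 kcal/mol of the barrier at ωB97M-V/def2-TZVP; on a next step of the class allow for as much. For this step too the sum came within the allowance: 29.4 kcal/mol, 3.3 kcal/mol from its barrier at ωB97M-V/def2-TZVP.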